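The question is which bonds change in the step `FC(F)[C:6]#[N+:2][S-:8].C[C:1](C)=[CH:9]c1ccoc1>>C[C:1]1(C)[S:8][N:2]=[C:6](C(F)F)[C@H:9]1c1ccoc1`, and what its barrier says about a next step of its class.

In `FC(F)[C:6]#[N+:2][S-:8]`, a difluoromethyl group sits on C6, and C6 is triple-bonded to N2, which carries the formal positive charge; S8, bonded to N2, carries the formal negative charge. In `C[C:1](C)=[CH:9]c1ccoc1`, C1 bears two methyl groups, and C9 bears one hydrogen and a furan ring, joined through a ring carbon that has no bond to the ring oxygen. C1 and C9 are the two ends of the carbon-carbon double bond. As drawn, from left to right, this step is a 1,3-dipolar cycloaddition of a nitrile sulfide to an alkene.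

The nitrile sulfide brings the three-atom chain C6, N2, S8, with C6 and S8 as its ends; the alkene brings C9 and C1. Two bonds form. C6-C9 joins the carbon bearing the difluoromethyl group to the carbon bearing the furan ring, and S8-C1 joins the sulfur to the carbon bearing the two methyl groups. The opposite pairing of the ends is absent from the drawn product. As drawn, C6-N2 drops to a double bond and C9-C1 drops to a single bond. The furan ring, the difluoromethyl group and the methyl groups take no part in these changes.

New in `C[C:1]1(C)[S:8][N:2]=[C:6](C(F)F)[C@H:9]1c1ccoc1` is a five-membered ring of one sulfur, one nitrogen and three carbons. No atom in it carries a formal charge, C1 now bears sulfur, and C9 is a stereocentre.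

Electronic energies in the gas phase, barriers from the separated molecules; both levels on geometries from B3LYP-D3(BJ)/def2-SVP. The barrier of this step: 9.0 kcal/mol at M06-2X/def2-TZVP; 7.4 kcal/mol at ωB97M-V/def2-TZVP; the move, -1.6 kcal/mol. For that change the class's median is -1.4 kcal/mol over 453 steps computed alike; eight of ten lie between -2.0 kcal/mol and -0.9 kcal/mol; this step lies inside that span. In eight of ten or more of these steps the class's median, added to the barrier at M06-2X/def2-TZVP, gave the barrier at ωB97M-V/def2-TZVP to within 0.6 kcal/mol: on a next step of the class computed alike allow for that much. Tried on this step: 7.6 kcal/mol expected, 7.4 kcal/mol found at ωB97M-V/def2-TZVP: off by 0.2 kcal/mol, inside the allowance.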